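Which bonds have to be made and broken, and between which atoms, when `Cl[C:9]#[N+:8][O-:1].COC(=O)[C:7]#[C:5]C(F)(F)F>>COC(=O)[c:7]1[o:1][n:8][c:9](Cl)[c:5]1C(F)(F)F` is read from left to right?

The step drawn here, read from left to right, is a 1,3-dipolar cycloaddition of a nitrile oxide to an alkyne.

Two bonds have to be made: C9-C5 and O1-C7. As drawn, no bond breaks. Three other bonds belong to the change: C9-N8, C5-C7 and N8-O1. The last of these is drawn as a single bond on both sides of the arrow.

Take the two molecules in turn. The nitrile oxide `[O-:1][N+:8]#[C:9]Cl` is a short chain: a chlorine atom on C9, a triple bond from C9 to N8, and a single bond from N8 to O1. N8 carries a formal positive charge and O1 a formal negative charge. The two ends of this unit, C9 and O1, are the atoms that receive the new bonds.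

The alkyne `COC(=O)[C:7]#[C:5]C(F)(F)F` has its triple bond between C7 and C5. C7 bears the methyl ester group, through the carbonyl carbon, and C5 bears the trifluoromethyl group. Neither alkyne carbon carries a hydrogen.

The pairing as drawn joins the carbon end of the nitrile oxide, C9, to C5, the carbon with the trifluoromethyl group. The oxygen end, O1, goes to C7, the carbon with the ester group. At the saddle point the reacting atoms O1, N8, C9, C5 and C7 form a ring of five atoms.

The product `COC(=O)[c:7]1[o:1][n:8][c:9](Cl)[c:5]1C(F)(F)F` has a new five-membered ring and no formal charges. In the ring, C9-N8 drops to a double bond and C5-C7 drops to a double bond, while C7 now bears O1 beside its ester group.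

In this class two molecules meet at the saddle point; level, geometries and harmonic frequencies: B3LYP-D3(BJ)/def2-SVP, gas phase; both barriers count from the separated molecules.

The energy that vibrations keep at absolute zero, the zero-point energy, differs between starting point and saddle point: that difference is added.

The barrier goes from 2.7 kcal/mol in electronic energy to 3.3 kcal/mol with zero-point energy: by +0.6 kcal/mol.

In the 118 reactions counted for this class the median correction is +0.6 kcal/mol, four in five from +0.3 kcal/mol to +1.0 kcal/mol.

A margin of 0.4 kcal/mol around the electronic barrier plus 0.6 kcal/mol took in at least four in five of these reactions: keep it for a further reaction.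

2.7 kcal/mol plus 0.6 kcal/mol makes 3.3 kcal/mol; computed: 3.3 kcal/mol; the gap, 0.0 kcal/mol, lies inside the margin.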